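Look at the drawn structures before anything else. The ylide `C/[N+:8]([CH2-:7])=[CH:6]/C#N` is the same in both reactions: C7 is a bare methylene end, C6 carries a cyano group, and N8 with its methyl group sits between them. The alkyne partner is where you find the one change. In `C[Si](C)(C)[C:2]#[CH:4]` a trimethylsilyl group stands on C2, in `N#C[C:2]#[CH:4]` a cyano group does, and C4 keeps its hydrogen in both. The varied group therefore sits directly on an atom that gains a bond. C6-C2 forms, C7-C4 forms, and a five-membered ring such as `CN1CC=C([Si](C)(C)C)[C@H]1C#N` results.

What would you guess from that alone? The forecaster reasoned that the ylide gives electrons into the empty orbital of the alkyne. It reasoned that a cyano group on C2 would bring that orbital down and would steady negative charge growing on C2. The silyl group, it thought, would do almost nothing of the kind and would stand in the way of C6. The forecaster expected the cyano member to have the clearly lower barrier.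

One convention comes in here: the level is ωB97M-V/def2-TZVP//B3LYP-D3(BJ)/def2-SVP in the gas phase and the energies are given in electronic energy, unless something else is named; a barrier is counted from the separated molecules. On the order of the two members, the blind forecast that the cyano member would have the lower barrier holds: the barrier in electronic energy above the separated molecules at ωB97M-V/def2-TZVP//B3LYP-D3(BJ)/def2-SVP in the gas phase for the trimethylsilyl member, 1.3 kcal/mol, is higher than that for the cyano member, 0.2 kcal/mol. Stated as a difference, the barrier in electronic energy above the separated molecules at ωB97M-V/def2-TZVP//B3LYP-D3(BJ)/def2-SVP in the gas phase of the trimethylsilyl member lies 1.1 kcal/mol above that of the cyano member. As for the size of that gap, the blind forecast of 6.0 kcal/mol for the gap by which the cyano member would lie below the other, both barriers taken in electronic energy above the separated molecules at ωB97M-V/def2-TZVP//B3LYP-D3(BJ)/def2-SVP in the gas phase, came out 4.9 kcal/mol too large.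

Now go to the saddle points. A word on the yardstick: the bond orders are of Wiberg's kind, in the IAO basis, at B3LYP-D3(BJ)/def2-SVP. Where on the path do they lie? In the calculation the transition state is early in both members. The changed group stands on C2. The bond to ask about is C6-C2: C6-C2 has made 17% of its change in bond order at the transition state of the trimethylsilyl member, and C6-C2 has made 12% of its change in bond order at the transition state of the cyano member. What of the other new bond? The two members are about the same in the mean share of their change in bond order that the two forming bonds have made and the share of its change in bond order that C7-C4 has made, all at the transition state. How evenly do the bonds change? Here the synchronicity at the transition state of the trimethylsilyl member, 0.78, is larger than that at the transition state of the cyano member, 0.68. And where does the step end? At the product side, the reaction energy in electronic energy between the separate, relaxed molecules of the two sides at ωB97M-V/def2-TZVP//B3LYP-D3(BJ)/def2-SVP in the gas phase for the trimethylsilyl member, -70.3 kcal/mol, is higher than that for the cyano member, -78.1 kcal/mol.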